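We start where the forecaster started, with a first look at the drawing: `C[N@+:7](c1ccco1)([CH2:3][C:5]#[CH:9])[O-:2]>>C[N:7](c1ccco1)[O:2][CH:9]=[C:5]=[CH2:3]`. As drawn, from left to right, this step is a [2,3] shift of propargylamine N-oxides to O-allenyl hydroxylamines.

Let us read the board slowly. On the left, N7 carries four groups: a methyl group, a furyl group, the oxide oxygen O2 and a chain that runs from C3 through C5 to C9. That chain ends in a triple bond between C5 and C9. Nitrogen bears the formal plus and O2 the formal minus. On the right, both formal charges are gone. O2 now links N7 to C9, and C9, C5 and C3 form an allene. Reading the two sides against each other, we see that C9-O2 forms and C3-N7 breaks in the same step.

The forecaster thought of the two formal charges at once, and it reasoned that both would be discharged in a neutral product. That discharge should make the step clearly downhill, and that should push the transition state toward the reactant side. The forecaster reasoned that the reorganisation of the bonds would keep the transition state balanced all the same. It concluded that the transition state would be central.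

Then came the height of the climb. The forecaster reasoned that the furyl group would withdraw some electron density and make the oxide oxygen a weaker donor. That should raise the barrier slightly, while the methyl group and the propargylic position should keep the migration easy. It guessed a figure for the barrier from that balance.

The two distances came last. The forecaster pictured C9 as a linear carbon that the oxygen would have to approach at an angle. It expected C9-O2 to be still long at the transition state. It reasoned that the cationic nitrogen would readily release C3. It guessed a length for each bond, with C9-O2 the longer of the two.

Now we go to the calculation, one question at a time, and we begin by fixing our terms: unless something else is named, an energy here is an electronic energy at ωB97M-V/def2-TZVP on geometries from B3LYP-D3(BJ)/def2-SVP in the gas phase, and a barrier is counted from the reactant at its lowest located minimum. The climb comes out as a barrier in electronic energy above the reactant at its lowest located minimum at ωB97M-V/def2-TZVP//B3LYP-D3(BJ)/def2-SVP in the gas phase that comes to 21.1 kcal/mol. The blind forecast of 21.0 kcal/mol for the barrier in electronic energy above the reactant at its lowest located minimum at ωB97M-V/def2-TZVP//B3LYP-D3(BJ)/def2-SVP in the gas phase lies 0.1 kcal/mol under the calculated value and counts as a hit. Across the whole step we have a reaction energy of -20.2 kcal/mol in electronic energy between the separate, relaxed molecules of the two sides at ωB97M-V/def2-TZVP//B3LYP-D3(BJ)/def2-SVP in the gas phase.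

Next we ask about the bond that breaks. The structures give us C3-N7 at 1.54 Å at the reactant end of the path, and then C3-N7 at 2.07 Å at the transition state. The forecast of 2.05 Å for C3-N7 is 0.02 Å shorter than the calculated value and counts as a hit.

On to the bond that forms. We see C9-O2 at 1.39 Å at the product end of the path, and the optimised structure has C9-O2 at 2.60 Å at the transition state. The forecast of 2.15 Å for C9-O2 is 0.45 Å shorter than the calculated value.

Now we turn from distances to bonding, and here the bond orders are of Wiberg's kind, in the IAO basis and the charges are IAO charges, at B3LYP-D3(BJ)/def2-SVP. At the top of the climb we write down a bond order of 0.13 for C9-O2 at the transition state and a bond order of 0.42 for C3-N7. Along the carbon chain the same structure has a bond order of 1.30 for C5-C3 and a bond order of 2.64 for C9-C5.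

What about the charges on the atoms involved? For the oxygen we put a charge of -0.69 e on O2 at the reactant end of the path beside a charge of -0.49 e on O2 at the transition state. For the nitrogen we put a charge of 0.29 e on N7 at the reactant end of the path beside a charge of 0.23 e on N7 at the transition state. For the methylene end we put a charge of -0.17 e on C3 at the reactant end of the path beside a charge of -0.28 e on C3 at the transition state.

How far along is each bond? C9-O2 has made 13% of its change in bond order, and C3-N7 has made 52% of its change in bond order. At the transition state, C9-O2 is less advanced than C3-N7. On average the two forming and breaking bonds stand at 32% of their change in bond order at the transition state, and the calculation adds a synchronicity of 0.39 at the transition state. The blind forecast that the transition state would be central does not hold: the transition state is early.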